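`CC[N+:1](=[CH2:5])[O-:9].N#CC[CH:3]=[CH2:2]>>CC[N:1]1[CH2:5][CH2:2][C@@H:3](CC#N)[O:9]1`

`c1ccc([N+:1](=[CH2:5])[O-:9])cc1.N#CC[CH:3]=[CH2:2]>>N#CC[C@@H:3]1[O:9][N:1](c2ccccc2)[CH2:5][CH2:2]1`

The two reactions shown share their class: either one, taken from left to right as drawn, is a 1,3-dipolar cycloaddition of a nitrone to an alkene.

One group separates the two drawings: the ethyl member bears an ethyl group on N1, and the phenyl member bears a phenyl group there, joined through a ring carbon. On the left-hand side of each reaction stand two separate molecules. One is the nitrone, in which N1 carries a formal positive charge, is double-bonded to the methylene carbon C5 and is singly bonded to O9, which carries a formal negative charge. The other is the alkene, with its terminal methylene carbon C2 double-bonded to C3, and C3 carries a cyanomethyl group. On the right-hand side of each stands one neutral molecule, whose five-membered ring consists of N1, C5, C2, C3 and O9. For both members, two bonds are new on the right-hand side: C5-C2 forms between the two methylene carbons, and O9-C3 forms between the oxygen and the substituted alkene carbon. C5-N1 drops to a single bond, and C2-C3 drops to a single bond; the formal charges on N1 and O9 are gone. The changed group stands directly on N1 on both sides of each reaction. N1 is one end of C5-N1, and its neighbours C5 and O9 each take a new bond.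

The four reaction energies are electronic energies, computed at B3LYP-D3(BJ)/def2-SVP; a reaction energy is, for both members, the difference between the separate, relaxed molecules of the two sides, left-hand side subtracted from right-hand side; the same structures, those optimised in the gas phase, are used in both media; which member has the lower, that is the more negative, reaction energy is said only for differences above 1.0 kcal/mol.

Taken in the gas phase, the reaction energy is -33.5 kcal/mol in the ethyl member's case and -38.7 kcal/mol in the phenyl member's; the phenyl member's reaction energy is the lower of the two, by 5.2 kcal/mol.

The reaction energies in a conductor-like polarizable continuum model of toluene are -31.8 kcal/mol (the ethyl member) and -37.1 kcal/mol (the phenyl member); the phenyl member's reaction energy is the lower of the two, by 5.3 kcal/mol.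

Run the phenyl member's reaction forwards and the ethyl member's backwards, on paper: the energy of that exchange is the phenyl member's reaction energy less the ethyl member's.

From the gas phase to the conductor-like model of toluene, +1.7 kcal/mol is the shift of the ethyl member's reaction energy and +1.6 kcal/mol that of the phenyl member's; the difference was -5.2 kcal/mol and becomes -5.3 kcal/mol: a change of 0.1 kcal/mol.

For 286 pairs from 353 reactions of the class, the median shift of a reaction energy is 2.1 kcal/mol in size, the median change of a difference 0.4 kcal/mol; eight in ten differences change by 0.7 kcal/mol or less; ranking is possible in the gas phase for 195 pairs: in the conductor-like model of toluene the ranking comes out the same in 176, opposite in none, too close to call in 19; this pair is part of that count.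

In the case of one more pair from this class, take the difference as it stands in the gas phase and use that value in the conductor-like model of toluene: eight pairs out of ten stay within 0.7 kcal/mol; the ranking is kept in 176 of 195 ranked pairs; the 0.4 kcal/mol of a difference compares with 2.1 kcal/mol for a reaction energy on its own: at least double; whether the continuum model is right in itself, these counts do not say.

The rule, applied to this pair, misses by 0.1 kcal/mol, within the 0.7 kcal/mol allowed; and the phenyl member keeps the lower reaction energy from the gas phase to the conductor-like model of toluene.

How often such an estimate holds was counted on some computed cases of the class; for further cases it may hold less often.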